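The forecaster pictured this step as a formyl group hopping between the two nitrogens of an amidine-type unit. Here is the reaction with labels, for my own reference: `C/[N:2]=[C:5](\N)[NH:7][CH:6]=O>>[H]/[N:7]=[C:5](/N)[N:2](C)[CH:6]=O`. Reading the drawing: in the reactant the formyl carbon C6 is bonded to N7, which also carries a hydrogen, and N2 carries the methyl group and is drawn with a double bond to C5. In the product C6 is bonded to N2, and N7 has the drawn double bond to C5. So C6-N2 forms and N7-C6 breaks. In the drawing N7-C5 rises to a double bond and C5-N2 drops to a single bond. The reacting atoms C5, N7, C6 and N2 make a ring of four atoms at the transition state.

Now the forecast, shortened. The forecaster reasoned that the lone pair of N2 attacks the carbonyl carbon C6. It reasoned that the carbonyl group could take up the incoming electron density, which should make an acyl shift easier than an alkyl shift. The small ring and a poor angle of attack were expected to push the cost back up. The forecaster thought that the reactant draws stabilisation from conjugation of the formyl group with N7, and that this stabilisation would have to be given up on reaching the transition state. From these opposing points the forecaster concluded on its barrier.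

On the geometry, the forecaster judged the two nitrogens to be chemically alike, so it expected a nearly symmetric transition state and called its position central. It expected the breaking bond to be somewhat longer than the forming one, since it thought the step would cost a little energy. It also argued that the methyl group should make N2 the better nucleophile, so that N2 would bind C6 more tightly.

The saddle point and the energies are the RGD1 data set's: electronic energies at B3LYP-D3/TZVP in the gas phase, each side as the set optimised it. The set assigned the saddle point to this reaction with a trained classifier and reports no path followed from it at a DFT level. Bond orders (Wiberg, IAO basis) and IAO charges are ours, at B3LYP-D3(BJ)/def2-SVP on the set's geometries.

Geometry comes before energies in these notes. In the optimised saddle point I find C6-N2 at 1.68 Å at the transition state. For this forming bond, the forecast of 1.68 Å for C6-N2 is exactly the calculated value and counts as a hit. The other partial bond of the four-membered ring appears as N7-C6 at 1.74 Å. Here the forecast of 1.78 Å for N7-C6 is 0.04 Å longer than the calculated value and counts as a hit.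

Next question: how far has each bond changed at the saddle point? The bond orders there are a C6-N2 bond order of 0.63 and an N7-C6 bond order of 0.58. Expressed as shares: C6-N2 stands at 53% of its change in bond order, and N7-C6 stands at 50% of its change in bond order. At the transition state, C6-N2 and N7-C6 are about equally far along. The two bonds from C5 to the nitrogens show an N7-C5 bond order of 1.34 at the transition state and a C5-N2 bond order of 1.36. As for where the saddle point sits between the two sides, the blind forecast that the transition state would be central holds: this is a central transition state.

Now the energies. Between the two sides the calculation gives a reaction energy of 4.2 kcal/mol. The way back has a reverse barrier of 36.2 kcal/mol above the product. The forward direction comes out with a 40.4 kcal/mol barrier above the reactant. Note for later: the blind forecast of 36.0 kcal/mol for the barrier lies 4.4 kcal/mol under the calculated value.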